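Notes to self on a fork. Both channels begin at the same reactant, `[CH3:7][CH2:2][C@@H:9](O)[C:1]#[N:6]`, a carbon C9 that carries a hydroxyl group, an ethyl group and a cyano group. What differs is which bonds around C9 change.

Channel 2 is `CC[C@@H:9](O)[C:1]#[N:6]>>CC[C@@H:9](O)[N+:6]#[C-:1]`. Only the cyano group is involved: C9-C1 breaks and C9-N6 forms. In the product the group is attached through nitrogen, with a formal plus on N6 and a formal minus on C1. One molecule in, one molecule out.

Channel 1 is `O[C@@H:9]([C:1]#[N:6])[CH2:2][CH3:7]>>[CH2:7]=[CH2:2].O[CH:9]=[C:1]=[NH:6]`. Here the ethyl group is involved too. A hydrogen of the terminal methyl group, H7, changes partner: C7-H7 breaks and N6-H7 forms. C2-C9 breaks as well. The product side holds ethene and `N=C=CO`, optimised as one structure. At the transition state the reacting atoms form a ring of six atoms.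

Questions to keep open. How far has each changing bond come at each saddle point? Do the bonds of one channel change evenly? How high is each barrier, and what does each product side cost?

A word on the measure used: the bond orders are of Wiberg's kind, in the IAO basis, at B3LYP-D3(BJ)/def2-SVP on the data set's geometries.

Channel 2, with its two bonds at C9: C9-C1 has made 59% of its change in bond order at the transition state of channel 2, and C9-N6 has made 34% of its change in bond order. Averaged, the two forming and breaking bonds have made 46% of their change in bond order on average. On where that places the saddle point: the transition state of channel 2 is central.

Channel 1, with its three forming and breaking bonds in the ring: N6-H7 has made 62% of its change in bond order at the transition state of channel 1, C7-H7 has made 66% of its change in bond order, and C2-C9 has made 67% of its change in bond order. For the two breaking bonds, C2-C9 and C7-H7 are about equally far along at the transition state of channel 1. Over the three, the three forming and breaking bonds have made 65% of their change in bond order on average at the transition state of channel 1. On the position of this saddle point: the transition state of channel 1 is late.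

How evenly do the bonds change in each case? Side by side, the synchronicity at the transition state of channel 2, 0.73, is smaller than that at the transition state of channel 1, 0.98.

Now the energies. Convention for these notes: unless something else is named, an energy here is an electronic energy at ωB97X-D3/def2-TZVP in the gas phase, and a barrier is counted from the reactant as the data set optimised it. The energies at ωB97X-D3/def2-TZVP are those of the data set of Grambow, Pattanaik and Green; the set checked for each saddle point that the motion of the imaginary mode fits the bonds that change and reports no path followed down from any of them; bond orders, charges and any energy named at B3LYP-D3(BJ)/def2-SVP are ours, on the data set's geometries.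

For the two barriers the calculation finds that from channel 1 to channel 2 the barrier in electronic energy at ωB97X-D3/def2-TZVP in the gas phase (above the reactant as the data set optimised it) goes down by 21.0 kcal/mol, from 75.1 kcal/mol to 54.1 kcal/mol. No winner is named among these channels: the data set holds further channels from this reactant that are not told here.

What about the product sides? Computed for both channels, the reaction energy in electronic energy at ωB97X-D3/def2-TZVP in the gas phase (between the two sides as the data set optimised them) on channel 1, 55.4 kcal/mol, is higher than that on channel 2, 16.0 kcal/mol.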